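`C1COC([C:4]#[N+:1][S-:6])O1.COC(=O)[C:8]#[C:2]C(F)(F)F`

As drawn, the reacting carbon of the nitrile sulfide, C4, carries a cyclic acetal, and the two reacting carbons of the alkyne carry one group each: a methyl ester on C8 and a trifluoromethyl group on C2. The nitrile sulfide is `C1COC([C:4]#[N+:1][S-:6])O1`. Its chain of three atoms runs from C4 through N1 to S6, with a formal positive charge on N1 and a formal negative charge on S6. The acetal is attached to C4 through the carbon that stands between its two oxygens. That ring has five members: two oxygens, two methylene carbons and the acetal carbon. The alkyne is `COC(=O)[C:8]#[C:2]C(F)(F)F`, and neither of its alkyne carbons bears a hydrogen. The ester group is joined to C8 through its carbonyl carbon, and its methyl group sits on the single-bonded oxygen. The three fluorines all stand on the one carbon attached to C2.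

The whole reaction is `C1COC([C:4]#[N+:1][S-:6])O1.COC(=O)[C:8]#[C:2]C(F)(F)F>>COC(=O)[c:8]1[c:4](C2OCCO2)[n:1][s:6][c:2]1C(F)(F)F`. Two bonds form between the molecules: C4-C8 forms at one end of the chain, and S6-C2 forms at the other. C4-N1 and C8-C2, each drawn as a triple bond in the reactants, go down in order and remain in the new ring. N1 stays attached to S6.

The product is `COC(=O)[c:8]1[c:4](C2OCCO2)[n:1][s:6][c:2]1C(F)(F)F`, an isothiazole. Its ring has five members: one sulfur, one nitrogen and three carbons. Around that ring the atoms run C8, C4, N1, S6, C2 and back to C8. Each group stays on the atom that carried it: the acetal on C4, next to N1; the methyl ester on C8, between C4 and C2; the trifluoromethyl group on C2, next to S6. The product as drawn carries no formal charges, and the acetal ring is unchanged.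

This reaction's class has a card, which rests on 39 reactions of our own computing; each is, as drawn, a 1,3-dipolar cycloaddition of a nitrile sulfide to an alkyne, and has a path that joins its two ends; all of them pair a nitrile sulfide with an internal alkyne, and vary in the group on the nitrile sulfide's carbon and in the group on the beta carbon of the alkynoate. The level is ωB97M-V/def2-TZVP//B3LYP-D3(BJ)/def2-SVP in the gas phase, the energies are electronic, and a barrier counts from the separated molecules. The card's barriers have a median of 5.6 kcal/mol; eight of ten lie between 2.6 kcal/mol and 9.3 kcal/mol. How far such an estimate carries, the members show: left out in turn and given the median of the others, they are missed by 2.5 kcal/mol on the mean; for 44% of them the estimate lies within two kcal/mol. Left out in its turn, this reaction is given 5.9 kcal/mol. The barrier from the calculation itself is 0.0 kcal/mol. Among the card's barriers this one lies under the lower end of the span that holds eight of ten. The estimate came out 5.9 kcal/mol too high, a miss larger than the card's mean error of 2.5 kcal/mol. At the saddle point, C4-C8: between 2.30 Å and 2.51 Å in eight of ten of the card's reactions, 2.41 Å by the card's estimate, 2.43 Å in the calculation; S6-C2: between 2.61 Å and 2.88 Å in eight of ten of the card's reactions, 2.71 Å by the card's estimate, 2.61 Å in the calculation. The saddle point is early, judged by how far the bond changes have come.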